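`[H]/N=[C:4]([C:6](C)=N)\[C:1](N)=[N:3]\O`

Four atoms carry every change in this step: C1, N3, C4 and C6, and at the saddle point they form a ring of four. What has to be known about them? The reactant is `[H]/N=[C:4]([C:6](C)=N)\[C:1](N)=[N:3]\O`. In it C4 holds two carbon neighbours: C6, which bears a methyl group and an imine nitrogen, and C1, which bears an amino group and is doubly bonded to N3, the nitrogen with the hydroxyl group. The product is `[H]/N=[C:6](/C)[N:3](O)[C:1](N)=[C:4]=N`. Reading one structure against the other, C4-C6 breaks and C6-N3 forms, so the group at C6 moves from carbon to nitrogen. In the drawing C1-N3 drops to a single bond, and C1-C4 rises to a double bond. C4 is left with two double bonds, one to C1 and one to its own nitrogen.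

The structures say which bonds change; they are silent on the cost. How high is the barrier, and how does the number differ when the level is changed? A convention must be set down ahead of any energy: unless something else is named, an energy here is an electronic energy at B3LYP-D3(BJ)/def2-SVP in the gas phase, and a barrier is counted from the minimum at the reactant end of the path. The saddle point and the minima on both sides of it were optimised at B3LYP-D3(BJ)/def2-SVP, and every other level is a single point on those structures.

The sceptic asks for the shifts ahead of the barriers. What does leaving out the dispersion term do? The calculation finds that, in electronic energy in the gas phase, the change from B3LYP-D3(BJ)/def2-SVP to B3LYP/def2-SVP//B3LYP-D3(BJ)/def2-SVP moves the barrier, counted from the minimum at the reactant end of the path, by 0.1 kcal/mol, which counts as about the same. What of another functional with another basis set? Here, in electronic energy in the gas phase, the change from B3LYP-D3(BJ)/def2-SVP to M06-2X/def2-TZVP//B3LYP-D3(BJ)/def2-SVP raises the barrier, counted from the minimum at the reactant end of the path, by 3.5 kcal/mol. And for the third alternative, in electronic energy in the gas phase, the change from B3LYP-D3(BJ)/def2-SVP to ωB97M-V/def2-TZVP//B3LYP-D3(BJ)/def2-SVP raises the barrier, counted from the minimum at the reactant end of the path, by 3.6 kcal/mol.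

Which barriers stand beneath these shifts? In the same order of levels, keeping the structures of the saddle point and of the minima on both sides as B3LYP-D3(BJ)/def2-SVP gave them, the barrier in electronic energy above the minimum at the reactant end of the path in the gas phase is 71.3 kcal/mol at B3LYP-D3(BJ)/def2-SVP, 71.1 kcal/mol at B3LYP/def2-SVP, 74.8 kcal/mol at M06-2X/def2-TZVP and 74.9 kcal/mol at ωB97M-V/def2-TZVP.

One question is left: where does the product lie relative to the reactant? At the geometry's own level the step has a reaction energy of 29.8 kcal/mol in electronic energy between the minima at the two ends of the path at B3LYP-D3(BJ)/def2-SVP in the gas phase. The first single point yields a reaction energy of 29.7 kcal/mol in electronic energy between the minima at the two ends of the path at B3LYP/def2-SVP//B3LYP-D3(BJ)/def2-SVP in the gas phase. Next comes a reaction energy of 27.8 kcal/mol in electronic energy between the minima at the two ends of the path at M06-2X/def2-TZVP//B3LYP-D3(BJ)/def2-SVP in the gas phase. The remaining level returns a reaction energy of 29.4 kcal/mol in electronic energy between the minima at the two ends of the path at ωB97M-V/def2-TZVP//B3LYP-D3(BJ)/def2-SVP in the gas phase.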